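A: The forecaster saw no number of the calculation, neither an energy nor a length. It saw the structures, the bonds that change, the level and the medium. The step is `C=[C:1]([C:9](N)=O)/[CH:4]=[N:8]/C>>C=[C:1]=[CH:4][N:8](C)[C:9](N)=O`.

B: Read the drawing for me, atom by atom.

A: In the reactant C1 carries a methylene end, the carbamoyl carbon C9 and C4. C4 is double-bonded to N8, and N8 bears a methyl group. In the product C9 sits on N8, and C1 is the central carbon of an allene. C9-N8 forms and C9-C1 breaks. C1-C4 rises to a double bond and C4-N8 drops to a single bond.

B: So the carbamoyl group crosses from carbon to nitrogen in one step. Which atoms take part in the ring?

A: C1, C4, N8 and C9, a ring of four atoms at the transition state.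

B: What did the forecaster make of that ring?

A: The forecaster reasoned that holding one atom over both ends of a three-atom frame would be costly. It argued that the carbonyl group and the amide nitrogen could take up electron density and ease that cost, but it was mistaken about the amide nitrogen, which is a lone-pair donor to the carbonyl group. It judged that the urea linkage should help and that the allene should cost something. The forecaster inferred one figure for the barrier from these terms.

B: And the geometry it pictured?

A: The forecaster expected the breaking and forming bonds to be nearly balanced, since the migrating carbon should sit almost symmetrically above the three-atom unit. It expected C9-C1 to stretch from a normal single bond. It expected C9-N8 to be somewhat shorter at the saddle point, since a carbon-nitrogen bond should be shorter by nature. The forecaster concluded that the transition state would lie centrally between reactant and product.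

B: Now the calculation. Take the bond that breaks.

A: The path opens with a C9-C1 distance of 1.53 Å at the reactant end of the path. The optimised structure then has a C9-C1 distance of 2.07 Å at the transition state, and the forecast of 2.10 Å for C9-C1 was 0.03 Å too long, which counts as a hit.

B: And the bond that forms?

A: The same structure has a C9-N8 distance of 1.59 Å. The forecast of 2.00 Å for C9-N8 was 0.41 Å too long. The path closes with a C9-N8 distance of 1.41 Å at the product end of the path.

B: Lengths are one view. What about the electrons?

A: Charges are IAO charges and bond orders are Wiberg bond orders in the IAO basis, at B3LYP-D3(BJ)/def2-SVP. The carbon that the group leaves carries -0.06 e on C1 at the reactant end of the path and -0.24 e on C1 at the transition state. The nitrogen end reads as -0.26 e on N8 at the reactant end of the path and -0.07 e on N8 at the transition state.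

B: Which bond orders go with that structure?

A: The two bonds to the migrating carbon show C9-N8 with a bond order of 0.71 and C9-C1 with a bond order of 0.43. The frame between them shows C1-C4 with a bond order of 1.22 and C4-N8 with a bond order of 1.61.

B: How far along is each of the two?

A: C9-N8 has made 67% of its change in bond order, and C9-C1 has made 56% of its change in bond order. On average the two forming and breaking bonds stand at 61% of their change in bond order. The blind forecast that the transition state would be central does not hold: the saddle point is late.

B: Is this one saddle point on one path, and what moves in it?

A: The path has a single stage, and the saddle point has a single imaginary frequency of 402i cm-1. Of the stretching of the two forming and breaking bonds in the imaginary mode, C9-C1 makes up 80%.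

B: That leaves the energies.

A: What follows is electronic energy at ωB97M-V/def2-TZVP on geometries from B3LYP-D3(BJ)/def2-SVP in the gas phase wherever nothing else is named, with each barrier counted from the minimum at the reactant end of the path. Between the two ends, next comes a reaction energy in electronic energy between the minima at the two ends of the path at ωB97M-V/def2-TZVP//B3LYP-D3(BJ)/def2-SVP in the gas phase that comes to 17.4 kcal/mol.

B: How high is the climb?

A: For the climb itself the calculation gives a barrier of 68.2 kcal/mol in electronic energy above the minimum at the reactant end of the path at ωB97M-V/def2-TZVP//B3LYP-D3(BJ)/def2-SVP in the gas phase. The blind forecast of 39.0 kcal/mol for the barrier in electronic energy above the minimum at the reactant end of the path at ωB97M-V/def2-TZVP//B3LYP-D3(BJ)/def2-SVP in the gas phase was 29.2 kcal/mol too low.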